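`CO[C:1](=[CH2:2])[CH2:4][CH2:9][C:8](c1ccccc1)=[CH2:6]`

How high is the barrier when this diene trades its C4-C9 bond for a C2-C6 bond, and what does the transition state look like?

On seeing the structures, the forecaster reasoned that reactant and product had the same connectivity, so the transition state should sit midway along the path. That midway position would be a central transition state, with the character of neither end.

Let me lay out what it had in front of it, atom by atom. The reactant is `CO[C:1](=[CH2:2])[CH2:4][CH2:9][C:8](c1ccccc1)=[CH2:6]`. C1 carries the methoxy group and a double bond to the methylene end C2. C8 carries the phenyl group and a double bond to the methylene end C6. C4 and C9 are the two methylene carbons between them, joined to each other by a single bond.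

As drawn, from left to right, this step is a Cope rearrangement.

C2-C6 forms and C4-C9 breaks. C1-C4 rises to a double bond, C9-C8 rises to a double bond, C2-C1 drops to a single bond and C8-C6 drops to a single bond. Walk round the reacting atoms in the order C1, C2, C6, C8, C9, C4 and you have a ring of six atoms, which is a chair at the transition state.

Now follow the forecaster's argument about that chair. The forecaster pictured the methoxy group and the phenyl group at the middle of the two three-carbon halves. It reasoned that both groups would stabilize radical character at the carbons bearing them. That character should build up there when both partial bonds were short, and the structure would then resemble a diyl spanning the ring. The forecaster concluded that the transition state should be compact and tight, with the forming and the breaking bond both shorter than in the unsubstituted parent. It reasoned that the two groups sat symmetrically with respect to the partial bonds, so the two lengths should be nearly equal, with the breaking bond very slightly longer. The barrier was expected to follow the same argument. The forecaster judged that two such groups would bring it beneath that of the unsubstituted parent; it reasoned that the phenyl group would contribute strongly and the methoxy group somewhat less.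

With that argument laid out, we can go through the calculation one item at a time. Take the new bond: the calculation has C2-C6 measuring 1.54 Å at the product end of the path and C2-C6 measuring 1.84 Å at the transition state. The forecast of 1.80 Å for C2-C6 was 0.04 Å too short, which counts as a hit.

For the bond that breaks, the optimised structures have C4-C9 measuring 1.54 Å at the reactant end of the path and C4-C9 measuring 1.70 Å at the transition state. The forecast of 1.85 Å for C4-C9 was 0.15 Å too long, which counts as a hit. Set beside each other, C4-C9 at the transition state, 1.70 Å, is shorter than C2-C6, 1.84 Å. The forecaster's guess that the breaking bond would be very slightly the longer of the two does not hold here.

Lengths are one measure of a bond, and bond orders are another; the charges are IAO charges and the bond orders are of Wiberg's kind, in the IAO basis, at B3LYP-D3(BJ)/def2-SVP. The two partial bonds show C2-C6 with a bond order of 0.62 at the transition state and C4-C9 with a bond order of 0.77. Then come C2-C1 with a bond order of 1.31 and C8-C6 with a bond order of 1.31. The remaining two bonds show C1-C4 with a bond order of 1.18 and C9-C8 with a bond order of 1.18.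

How far has each bond come? C2-C6 has made 63% of its change in bond order, and C4-C9 has made 21% of its change in bond order. At the transition state, C2-C6 is further along than C4-C9. On average the two forming and breaking bonds stand at 42% of their change in bond order at the transition state. The blind forecast that the transition state would be central holds: the transition state is central. The path runs in one stage.

That leaves the height of the climb. The level is ωB97M-V/def2-TZVP//B3LYP-D3(BJ)/def2-SVP in the gas phase and the energies are given in enthalpy, unless something else is named; a barrier is counted from the reactant at its lowest located minimum. With `C=C(CCC(=C)c1ccccc1)OC` on both sides of the arrow, the calculation has a reaction energy of 0.0 kcal/mol in enthalpy between the separate, relaxed molecules of the two sides at ωB97M-V/def2-TZVP//B3LYP-D3(BJ)/def2-SVP in the gas phase. For the climb itself it gives a 38.4 kcal/mol barrier in enthalpy above the reactant at its lowest located minimum at ωB97M-V/def2-TZVP//B3LYP-D3(BJ)/def2-SVP in the gas phase. The blind forecast of 26.0 kcal/mol for the barrier in enthalpy above the reactant at its lowest located minimum at ωB97M-V/def2-TZVP//B3LYP-D3(BJ)/def2-SVP in the gas phase was 12.4 kcal/mol too low.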